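`CC(C)(C)[N+:9](=[CH2:1])[O-:3].N#CC[CH:5]=[CH2:8]`

The ring in which the bonds change holds five atoms, C1, N9, O3, C8 and C5, labelled in the reaction `CC(C)(C)[N+:9](=[CH2:1])[O-:3].N#CC[CH:5]=[CH2:8]>>CC(C)(C)[N:9]1[CH2:1][C@H:5](CC#N)[CH2:8][O:3]1`. The step drawn here, read from left to right, is a 1,3-dipolar cycloaddition of a nitrone to an alkene. On the left, C1 is a methylene end joined to N9 by a double bond. N9, the middle atom of the dipole, carries the tert-butyl group and a formal positive charge, and O3 carries a formal negative charge. C5 and C8 are the two alkene carbons: C5 bears the cyanomethyl group, and C8 is a methylene end. Two bonds form in the same step, C1-C5 between carbons and O3-C8 between oxygen and carbon. C1-N9 drops to a single bond, and so does C5-C8. The transition state of this path is endo, with the cyanomethyl group as the reference.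

How high above the separated molecules does this saddle point lie? Does that figure stay the same when the same geometries are taken to another level? How much energy separates the two ends of the path? One saddle point can be quoted with several numbers, all correct, and a height needs a stated reference: what follows is electronic energy at ωB97M-V/def2-TZVP on geometries from B3LYP-D3(BJ)/def2-SVP in the gas phase, with each barrier counted from the separated molecules, wherever nothing else is named. For this saddle point, the calculation gives a barrier of 13.3 kcal/mol at ωB97M-V/def2-TZVP//B3LYP-D3(BJ)/def2-SVP in the gas phase, in electronic energy, above the separated molecules.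

The geometries can stay as they are while the energy is evaluated anew. With the saddle point and the minima on both sides kept as optimised at B3LYP-D3(BJ)/def2-SVP, the barrier in electronic energy above the separated molecules in the gas phase comes to 7.8 kcal/mol at B3LYP-D3(BJ)/def2-SVP, 16.1 kcal/mol at B3LYP/6-31G(d), 9.5 kcal/mol at ωB97X-D/def2-SVP, 14.2 kcal/mol at ωB97X-D/def2-TZVP and 13.3 kcal/mol at ωB97M-V/def2-TZVP. The level that supplied the geometries serves as the reference for each shift. Starting from that reference, going from B3LYP-D3(BJ)/def2-SVP to B3LYP/6-31G(d)//B3LYP-D3(BJ)/def2-SVP, in electronic energy in the gas phase, raises the barrier, counted from the separated molecules, by 8.3 kcal/mol. Next, going from B3LYP-D3(BJ)/def2-SVP to ωB97X-D/def2-SVP//B3LYP-D3(BJ)/def2-SVP, in electronic energy in the gas phase, raises the barrier, counted from the separated molecules, by 1.7 kcal/mol. A further comparison is that going from B3LYP-D3(BJ)/def2-SVP to ωB97X-D/def2-TZVP//B3LYP-D3(BJ)/def2-SVP, in electronic energy in the gas phase, raises the barrier, counted from the separated molecules, by 6.4 kcal/mol.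

The path ends at the saturated ring `CC(C)(C)[N:9]1[CH2:1][C@H:5](CC#N)[CH2:8][O:3]1`, in which N9, C1, C5, C8 and O3 stand in sequence and O3 closes back onto N9. The step has a -20.4 kcal/mol reaction energy at B3LYP-D3(BJ)/def2-SVP in the gas phase, in electronic energy, between the minima at the two ends of the path. It also has a -25.8 kcal/mol reaction energy at ωB97M-V/def2-TZVP//B3LYP-D3(BJ)/def2-SVP in the gas phase, in electronic energy, between the minima at the two ends of the path.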